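Student: In `CS[c:8]1[cH:11][cH:2][c:6]([O:12][CH2:13][CH:3]=[CH2:1])[cH:4][cH:10]1>>CS[C:8]1=[CH:11][C@H:2]([CH2:1][CH:3]=[CH2:13])[C:6](=[O:12])[CH:4]=[CH:10]1`, which has come furthest at the transition state, the breaking bond between the ether oxygen and the allyl methylene carbon, or the new bond between the allyl end and the ring carbon?

Tutor: The reactant `CS[c:8]1[cH:11][cH:2][c:6]([O:12][CH2:13][CH:3]=[CH2:1])[cH:4][cH:10]1` is drawn as an allyl aryl ether with a methylthio group opposite the oxygen on the six-membered ring, and the product `CS[C:8]1=[CH:11][C@H:2]([CH2:1][CH:3]=[CH2:13])[C:6](=[O:12])[CH:4]=[CH:10]1` is drawn as a cyclohexadienone that bears the allyl group beside its carbonyl. C2-C1 forms and O12-C13 breaks.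

Bond by bond, the Wiberg order (IAO basis, at B3LYP-D3(BJ)/def2-SVP) at the reactant end of the path, then at the transition state, then at the product end: C2-C1 0.00, 0.35, 0.94; O12-C13 0.95, 0.29, 0.01; C6-O12 1.05, 1.46, 1.80; C13-C3 1.02, 1.51, 1.96; C2-C6 1.36, 1.18, 0.96; C3-C1 1.97, 1.43, 1.03; C2-C11 1.46, 1.27, 1.02; C11-C8 1.38, 1.52, 1.73; C10-C4 1.44, 1.63, 1.76.

O12-C13 is the link from the ether oxygen to the allyl methylene carbon, and C2-C1 joins the terminal alkene carbon to the ring carbon beside the one that holds the oxygen; the calculation finds that at the transition state O12-C13, which breaks, has gone through 70% of its change in bond order, the most among the bonds that form or break, and C2-C1, which forms, through 38%, the least.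

The synchronicity at the transition state is 0.70: it is counted only over the bonds that form or break (C2-C1 and O12-C13), not over those that only change their order, and 1 would mean that all of them have gone through the same share of their change in bond order.

Atom by atom, the IAO charge, at B3LYP-D3(BJ)/def2-SVP, in e at the reactant end of the path, the transition state, the product end: C2 -0.16, -0.15, -0.15; C6 0.19, 0.26, 0.35; O12 -0.33, -0.45, -0.41; C13 -0.04, -0.16, -0.29; C3 -0.13, -0.16, -0.11; C1 -0.29, -0.21, -0.22; C11 -0.16, -0.17, -0.16; C8 -0.12, -0.11, -0.12; C10 -0.14, -0.14, -0.10; C4 -0.19, -0.18, -0.18.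

C13 is the methylene carbon of the allyl group, bonded to oxygen on the reactant side and drawn as a terminal alkene carbon on the product side. O12 is the ether oxygen, drawn as the carbonyl oxygen in the dienone. In the computed charges, among the labelled atoms C13 and O12 have become more negative on the way to the transition state, by 0.12 e and 0.12 e, more than any other.

Reactant end of the path, transition state, product end: in that order, the sum of the Wiberg orders of the changing bonds that end at one atom: C13 (O12-C13 and C13-C3): 1.97, 1.80, 1.97, the transition state's the lowest of the three; O12 (O12-C13 and C6-O12): 2.00, 1.75, 1.81, the transition state's neither the lowest nor the highest of the three by as much as 0.10.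

For this chair-shaped passage of the allyl group from oxygen to ring carbon the computed result is a barrier in electronic energy above the reactant at its lowest located minimum at ωB97M-V/def2-TZVP//B3LYP-D3(BJ)/def2-SVP in the gas phase that comes to 39.5 kcal/mol.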